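Question: how high is the barrier of the step `N#C[C:7]1=[C:1](C#N)[C@H:3]2[CH:2]=[CH:5][C@@H:6]1[CH2:10][CH2:4]2>>N#C[c:7]1[c:1](C#N)[cH:3][cH:2][cH:5][cH:6]1.[CH2:10]=[CH2:4]`, and how far does that number depend on the way it is counted?

C1 and C7 share a double bond, and each carries a cyano group. These two carbons stand next to the bridgeheads, C1 on C3 and C7 on C6. C2 and C5 share the second double bond, and C4 and C10 are the two methylene carbons of the saturated bridge. Two bonds break, C3-C4 and C6-C10, and C4 and C10 leave as ethylene. The other six ring carbons become the arene.

The step drawn here, read from left to right, is a retro-Diels-Alder loss of an alkene from a bicyclooctadiene to an arene.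

The forecaster reasoned that the new arene ring should roughly cancel the cost of breaking C3-C4 and C6-C10. It reasoned that the cyano groups should leave the reaction energy negative. The forecaster expected the ring to be partly developed at the saddle point. It thought that this should bring the barrier below that of a cyclohexene losing an alkene. It reasoned that the cyano groups should ease the cleavage slightly further.

Barriers are counted from the reactant at its lowest located minimum; unless something else is named they are given in electronic energy, in the gas phase, at ωB97M-V/def2-TZVP//B3LYP-D3(BJ)/def2-SVP. The calculation puts the climb at a 36.2 kcal/mol barrier in electronic energy above the reactant at its lowest located minimum at ωB97M-V/def2-TZVP//B3LYP-D3(BJ)/def2-SVP in the gas phase. As to this climb, the blind forecast of 36.0 kcal/mol for the barrier in electronic energy above the reactant at its lowest located minimum at ωB97M-V/def2-TZVP//B3LYP-D3(BJ)/def2-SVP in the gas phase came out 0.2 kcal/mol too low, which counts as a hit.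

Zero-point energy comes in with a 33.4 kcal/mol barrier in electronic energy with zero-point energy above the reactant at its lowest located minimum at ωB97M-V/def2-TZVP//B3LYP-D3(BJ)/def2-SVP in the gas phase. Enthalpy gives a 33.7 kcal/mol barrier in enthalpy above the reactant at its lowest located minimum at ωB97M-V/def2-TZVP//B3LYP-D3(BJ)/def2-SVP in the gas phase. The harmonic treatment of free energy yields a 33.1 kcal/mol barrier in free energy (harmonic, 1 atm) above the reactant at its lowest located minimum at ωB97M-V/def2-TZVP//B3LYP-D3(BJ)/def2-SVP in the gas phase. A change of standard state yields a 33.1 kcal/mol barrier in free energy (harmonic, 1 M) above the reactant at its lowest located minimum at ωB97M-V/def2-TZVP//B3LYP-D3(BJ)/def2-SVP in the gas phase.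

The treatment of low modes after Grimme gives each vibration an entropy between that of a harmonic oscillator and that of a free rotor, closer to the rotor the softer the vibration, while zero-point energy and enthalpy stay harmonic. This treatment gives a 33.1 kcal/mol barrier in free energy (low modes after Grimme, 1 atm) above the reactant at its lowest located minimum at ωB97M-V/def2-TZVP//B3LYP-D3(BJ)/def2-SVP in the gas phase. With the change of standard state, the figure is a 33.1 kcal/mol barrier in free energy (low modes after Grimme, 1 M) above the reactant at its lowest located minimum at ωB97M-V/def2-TZVP//B3LYP-D3(BJ)/def2-SVP in the gas phase.

The functional and basis set can be varied next. With the saddle point and the minima on both sides kept as optimised at B3LYP-D3(BJ)/def2-SVP, the barrier in electronic energy above the reactant at its lowest located minimum in the gas phase comes to 30.2 kcal/mol at B3LYP-D3(BJ)/def2-SVP, 27.6 kcal/mol at B3LYP-D3(BJ)/def2-TZVP, 39.0 kcal/mol at ωB97X-D/def2-SVP and 36.2 kcal/mol at ωB97M-V/def2-TZVP. Taken against the level of the geometries, going from B3LYP-D3(BJ)/def2-SVP to B3LYP-D3(BJ)/def2-TZVP//B3LYP-D3(BJ)/def2-SVP, in electronic energy in the gas phase, lowers the barrier, counted from the reactant at its lowest located minimum, by 2.6 kcal/mol. In the same comparison, going from B3LYP-D3(BJ)/def2-SVP to ωB97X-D/def2-SVP//B3LYP-D3(BJ)/def2-SVP, in electronic energy in the gas phase, raises the barrier, counted from the reactant at its lowest located minimum, by 8.8 kcal/mol.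

Continuum solvent comes last. For the polar medium, going from the gas phase to a conductor-like polarizable continuum model of acetonitrile at B3LYP-D3(BJ)/def2-SVP, in electronic energy, lowers the barrier, counted from the reactant at its lowest located minimum, by 1.1 kcal/mol, and going from the gas phase to the SMD (solvation model based on density) continuum model of acetonitrile at B3LYP-D3(BJ)/def2-SVP, in electronic energy, moves the barrier, counted from the reactant at its lowest located minimum, by 0.4 kcal/mol, which counts as about the same. For the aromatic medium, going from the gas phase to a conductor-like polarizable continuum model of toluene at B3LYP-D3(BJ)/def2-SVP, in electronic energy, moves the barrier, counted from the reactant at its lowest located minimum, by 0.6 kcal/mol, which counts as about the same, and going from the gas phase to the SMD (solvation model based on density) continuum model of toluene at B3LYP-D3(BJ)/def2-SVP, in electronic energy, moves the barrier, counted from the reactant at its lowest located minimum, by 0.3 kcal/mol, which counts as about the same.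

On where the step leads, the blind forecast of -4.0 kcal/mol for the reaction energy in electronic energy between the separate, relaxed molecules of the two sides at ωB97M-V/def2-TZVP//B3LYP-D3(BJ)/def2-SVP in the gas phase came out 9.2 kcal/mol too low. The step has a reaction energy of 2.1 kcal/mol in electronic energy between the minima at the two ends of the path at ωB97M-V/def2-TZVP//B3LYP-D3(BJ)/def2-SVP in the gas phase. It also has a reaction energy of -1.5 kcal/mol in electronic energy between the minima at the two ends of the path at B3LYP-D3(BJ)/def2-SVP in the gas phase. The calculation adds a reaction energy of 5.2 kcal/mol in electronic energy between the separate, relaxed molecules of the two sides at ωB97M-V/def2-TZVP//B3LYP-D3(BJ)/def2-SVP in the gas phase.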